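The bonds to be made and broken can be read from the labelled reaction `COC(OC)[CH2:4][CH2:5][N+:3](C)(C)[CH2-:8]>>C[N:3](C)[CH3:8].COC(OC)[CH:4]=[CH2:5]`. H4-C8 forms, H4-C4 breaks and C5-N3 breaks. In the reactant, C8 carries the formal negative charge. N3 is bonded to C8, to C5 and to two methyl groups, and it carries the formal positive charge. C4 holds H4 and stands between C5 and the carbon with the two methoxy groups. On the right side of the reaction, the former H4 is bonded to C8, which is now a methyl group on a neutral nitrogen, and N3 has lost its bond to C5. C4-C5 rises to a double bond, so the two formal charges are gone and two neutral molecules remain. As drawn, from left to right, this step is an alpha',beta elimination of a free ammonium ylide over five centres, the ylide carbon taking the beta hydrogen, giving an alkene and a tertiary amine.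

The saddle point of this step and the minima on both sides were optimised at B3LYP-D3(BJ)/def2-SVP, and every other level here is a single point on those geometries. How high is the barrier to this step, and how far does that number differ from level to level? Energies need a convention: energies are given in electronic energy at B3LYP-D3(BJ)/def2-SVP in the gas phase, unless something else is named, and a barrier is counted from the reactant at its lowest located minimum. The basis set is the next thing to change, with the functional kept. From B3LYP-D3(BJ)/def2-SVP to B3LYP-D3(BJ)/def2-TZVP//B3LYP-D3(BJ)/def2-SVP the barrier, counted from the reactant at its lowest located minimum, rises by 1.1 kcal/mol; both barriers are in electronic energy in the gas phase. The third level brings another functional and another basis set. From B3LYP-D3(BJ)/def2-SVP to M06-2X/6-31G(d)//B3LYP-D3(BJ)/def2-SVP the barrier, counted from the reactant at its lowest located minimum, rises by 5.5 kcal/mol; both barriers are in electronic energy in the gas phase. The barriers themselves remain to be stated. In the calculation, level after level on the same structures (the saddle point and the minima on both sides, from B3LYP-D3(BJ)/def2-SVP), the barrier in electronic energy above the reactant at its lowest located minimum in the gas phase reads 4.7 kcal/mol at B3LYP-D3(BJ)/def2-SVP, 5.8 kcal/mol at B3LYP-D3(BJ)/def2-TZVP and 10.2 kcal/mol at M06-2X/6-31G(d).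

How much energy separates the two sides of the step? The calculation assigns the step a reaction energy of -38.7 kcal/mol between the separate, relaxed molecules of the two sides, in electronic energy at B3LYP-D3(BJ)/def2-SVP in the gas phase. With the basis set changed, the step carries a reaction energy of -40.3 kcal/mol between the separate, relaxed molecules of the two sides, in electronic energy at B3LYP-D3(BJ)/def2-TZVP//B3LYP-D3(BJ)/def2-SVP in the gas phase. With the other functional and its basis set, the step carries a reaction energy of -37.6 kcal/mol between the separate, relaxed molecules of the two sides, in electronic energy at M06-2X/6-31G(d)//B3LYP-D3(BJ)/def2-SVP in the gas phase.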